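`COC(=O)[C:8](C)=[N+:1]=[N-:7].C[CH:4]=[S:2]`

We begin with the ring in which the bonds change: five atoms, C8, N1, N7, C4 and S2, and the whole reaction on our board is `COC(=O)[C:8](C)=[N+:1]=[N-:7].C[CH:4]=[S:2]>>COC(=O)[C@@:8]1(C)[N:1]=[N:7][C@@H:4](C)[S:2]1`. As drawn, from left to right, this step is a 1,3-dipolar cycloaddition of a diazo compound to a thiocarbonyl group.

Now we read the partners one at a time. In `COC(=O)[C:8](C)=[N+:1]=[N-:7]`, C8 carries the ester group and a methyl group, and a chain of two nitrogens runs from it, C8 to N1 to N7, with a formal plus sign on N1 and a formal minus sign on N7. In `C[CH:4]=[S:2]`, C4 carries a methyl group and a hydrogen, and it is doubly bonded to S2.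

Let us go round the ring in the drawn product, `COC(=O)[C@@:8]1(C)[N:1]=[N:7][C@@H:4](C)[S:2]1`. C8 is bonded to N1 and to S2, N1 is doubly bonded to N7, N7 is bonded to C4, and C4 is bonded to S2. C8 keeps its ester and methyl groups, and C4 keeps its methyl group and its hydrogen. Two bonds form, C8-S2 and N7-C4. C8-N1 drops to a single bond, and S2-C4 drops to a single bond. N1-N7 is drawn double on both sides.

We have two new bonds to follow along the path, and we want to know where the transition state lies and how high it stands. Two conventions go on the board now. The level is B3LYP-D3(BJ)/def2-SVP in the gas phase, the energies are given in electronic energy and a barrier is counted from the complex of the two partners, unless something else is named. By bond order is meant the Wiberg bond order in the IAO basis, by charge the IAO charge.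

Our eyes go to the distances C8-S2 and N7-C4. 1% of the way along the stretch of the path in which the bonds change, the electronic energy at B3LYP-D3(BJ)/def2-SVP in the gas phase lies 2.6 kcal/mol above the complex of the two partners; C8-S2 measures 2.84 Å (bond order 0.06), N7-C4 measures 2.67 Å (0.07).

Where along this stretch is the transition state? The transition state is reached at 45% of the stretch of the path in which the bonds change.

And how high does it stand? The calculation gives an 8.6 kcal/mol barrier at B3LYP-D3(BJ)/def2-SVP in the gas phase, in electronic energy, above the complex of the two partners. Beside it we write a 9.9 kcal/mol barrier at ωB97M-V/def2-TZVP//B3LYP-D3(BJ)/def2-SVP in the gas phase, in electronic energy, above the complex of the two partners.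

How far have the bond changes come at that point? Judged by how far the bond changes have come at the transition state, 34% on average (under 40% early, over 60% late), the transition state is early; the per cent of the stretch says where it lies on the way, which is another measure. The path runs in one stage.

We go on along the path and look again at C8-S2 and N7-C4. 99% of the way along the stretch of the path in which the bonds change, the electronic energy at B3LYP-D3(BJ)/def2-SVP in the gas phase lies 15.1 kcal/mol below the complex of the two partners; C8-S2 measures 2.00 Å (bond order 0.86), N7-C4 measures 1.50 Å (0.97).

The path goes on beyond the point at 99% of that stretch: the energy there is still 3.8 kcal/mol above the minimum at the product end of the path. The step as drawn comes out with a -18.9 kcal/mol reaction energy at B3LYP-D3(BJ)/def2-SVP in the gas phase, in electronic energy, between the minima at the two ends of the path. With the geometries unchanged, a better level, ωB97M-V/def2-TZVP, gives this step a reaction energy of -27.1 kcal/mol.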